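Question: for the cycloaddition `Cl[C:2]1=[CH:8][CH:4]=[CH:5]CC1.COC(=O)[CH:7]=[CH2:9]>>COC(=O)[C@@H:7]1[C@H:5]2CC[C@:2](Cl)([CH:8]=[CH:4]2)[CH2:9]1`, how does the computed barrier depend on the level at which the energy is evaluated?

Start with the groups on the reacting atoms. In `Cl[C:2]1=[CH:8][CH:4]=[CH:5]CC1` the two double bonds C2-C8 and C4-C5 stand next to each other inside a six-membered carbon ring. C2 bears the chlorine atom, while C5 bears a hydrogen, and each of these two atoms is also joined to one of the two methylene groups of the ring. In `COC(=O)[CH:7]=[CH2:9]` the double bond is C9-C7. C7 carries the methyl ester group, and C9 is an unsubstituted methylene end.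

The product `COC(=O)[C@@H:7]1[C@H:5]2CC[C@:2](Cl)([CH:8]=[CH:4]2)[CH2:9]1` tells which bonds must change. C2-C9 forms and C5-C7 forms, so the chlorine-bearing carbon is joined to the methylene end and C5 to the ester-bearing carbon. C2-C8 drops to a single bond, C4-C5 drops to a single bond and C9-C7 drops to a single bond. C8-C4 rises to a double bond. At the saddle point the reacting atoms form a ring of six atoms; its shape is endo, with the ester carbonyl group s-cis to the C9-C7 double bond.

The saddle point and the minima on both sides were optimised at B3LYP-D3(BJ)/def2-SVP in the gas phase, and the other two levels are single points on those geometries. What does each of them do to the barrier, and how high does the barrier stand at each level?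

A convention is needed before any energy is named: what follows is electronic energy at B3LYP-D3(BJ)/def2-SVP in the gas phase wherever nothing else is named, with each barrier counted from the separated molecules.

The shifts come before the barriers. For the hybrid with the triple-zeta basis set, going from B3LYP-D3(BJ)/def2-SVP to PBE0-D3(BJ)/def2-TZVP//B3LYP-D3(BJ)/def2-SVP, in electronic energy in the gas phase, raises the barrier, counted from the separated molecules, by 2.1 kcal/mol. For the range-separated one, going from B3LYP-D3(BJ)/def2-SVP to ωB97M-V/def2-TZVP//B3LYP-D3(BJ)/def2-SVP, in electronic energy in the gas phase, raises the barrier, counted from the separated molecules, by 7.0 kcal/mol.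

Now the barriers themselves, in the same order of levels: on the geometries optimised at B3LYP-D3(BJ)/def2-SVP, the saddle point's and those of the minima on both sides, the barrier in electronic energy above the separated molecules in the gas phase comes to 10.3 kcal/mol at B3LYP-D3(BJ)/def2-SVP, 12.4 kcal/mol at PBE0-D3(BJ)/def2-TZVP and 17.3 kcal/mol at ωB97M-V/def2-TZVP.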